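How high is the climb in this one step? `n1c(C)ncc(C(N(C[CH:9]=[CH2:2])c2c(C)c(CN3CCN(C(=O)C4CCCC4)[C@H](C3)C)cc(Cl)[c:3]2)=O)c1>>[C@H]1(C)CN(Cc2c(c3N(C(c4cnc(nc4)C)=O)C[C@@H:9]([c:3]3c(c2)Cl)[CH2:2])C)CCN1C(=O)C1CCCC1`

Reading the left side: C3 is a ring carbon with an open valence, flanked by the carbon bearing chlorine and the carbon bearing nitrogen. That nitrogen carries a carbonyl group with a pyrimidine ring on it, and also the allyl chain: a methylene group, then C9, then the terminal C2. C9 and C2 are joined by a double bond. On the right side, C3 and C9 are bonded, and the new ring runs through C3, C9, the methylene group, the nitrogen and the aryl carbon bearing that nitrogen. So C9-C3 forms, nothing breaks as drawn, C2-C9 falls to a single bond, and C2 carries the open valence. The drawing shows an attack of an aryl radical on an allyl group that closes a five-membered ring.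

Open questions for me: how long is the forming bond at the saddle point, and what length does the double bond have there? The reactant has C2-C9 measuring 1.32 Å at the path's reactant end. The optimised saddle point has C9-C3 of length 2.32 Å at the saddle point, beside C2-C9 of length 1.34 Å in the transition structure. The product has a C9-C3 length of 1.52 Å at the path's end, beside C2-C9 measuring 1.48 Å at the path's product end.

Now the energies: the zero is the reactant-side minimum, with gas-phase electronic energy. Behind both geometries and energies stands a neural network potential named OrbMol v2. What does the climb come to? The computation yields a 2.5 kcal/mol barrier. And where does the step finish? The ring closure comes with a -33.9 kcal/mol reaction energy between the path's two minima. One initial conformer stands behind the barrier. The potential was built to copy ωB97M-V/def2-TZVPD.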